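The ring drawn in `C[C@:8]1(C=O)[CH2:9][CH:2]=[N:1]1>>C/[C:8](C=O)=[N:1]/[CH:2]=[CH2:9]` has four members, one nitrogen and three carbons. C8 carries a methyl group and a formyl group; C9 is a methylene, and C2, double-bonded to N1, bears a single hydrogen. The substituents are therefore gathered on one end of the bond that has to go. Reading across the arrow, C9-C8 breaks, and no new pair of atoms is joined. In the same step, C2-N1 drops to a single bond, while N1-C8 and C9-C2 each rise to a double bond.

The step drawn here, read from left to right, is a four-electron ring opening of a 1-azetine.

Several questions are open from the drawing alone. How long is the breaking bond at the saddle point, and how far has it gone? Where do the three other bonds stand at that point? Does charge pass between the two ends of the breaking bond? Throughout, bond orders are Wiberg bond orders in the IAO basis and charges are IAO charges, at B3LYP-D3(BJ)/def2-SVP.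

The calculation takes the breaking bond from C9-C8 at 1.58 Å at the reactant end of the path to C9-C8 at 2.10 Å at the transition state. The same structure has a C9-C8 bond order of 0.51, and C9-C8 has made 49% of its change in bond order. For the three other bonds, the optimised saddle point shows a C9-C2 bond order of 1.27, an N1-C8 bond order of 1.24 and a C2-N1 bond order of 1.65. Where does this structure lie between the two ends of the path? The transition state is central, and along the path the bonds change in one stage.

The transition state is s-trans: the oxygen of the carbonyl group on C8 lies on the side of its bond to C8 away from the forming double bond N1-C8. At C8 itself, the atom that bears this group, the calculation has a charge of 0.11 e on C8 at the reactant end of the path and a charge of 0.16 e on C8 at the transition state. The other end of the breaking bond, C9, has a charge of -0.29 e on C9 at the reactant end of the path and a charge of -0.31 e on C9 at the transition state.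

How high is the climb to this structure, and where does the step end? What follows is free energy (harmonic, 1 M) at ωB97M-V/def2-TZVP on geometries from B3LYP-D3(BJ)/def2-SVP in the gas phase, with each barrier counted from the reactant at its lowest located minimum, wherever nothing else is named. The ring opening of `C[C@]1(C=O)CC=N1` comes out with a barrier that comes to 24.8 kcal/mol in free energy (harmonic, 1 M) above the reactant at its lowest located minimum at ωB97M-V/def2-TZVP//B3LYP-D3(BJ)/def2-SVP in the gas phase. For the open chain `C=C/N=C(/C)C=O`, the calculation arrives at a -4.3 kcal/mol reaction energy in free energy (harmonic, 1 M) between the reactant and the product, each at its lowest located minimum at ωB97M-V/def2-TZVP//B3LYP-D3(BJ)/def2-SVP in the gas phase.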